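`C[C:3]#[N+:7][S-:4].C/[CH:5]=[N:6]/C`

A methyl group sits on C3 of the nitrile sulfide `C[C:3]#[N+:7][S-:4]`, whose chain runs from C3 through N7 to S4, and the imine `C/[CH:5]=[N:6]/C` carries one methyl group on N6 and one on C5, which also bears a hydrogen. The reaction as drawn is `C[C:3]#[N+:7][S-:4].C/[CH:5]=[N:6]/C>>C[C:3]1=[N:7][S:4][N:6](C)[C@H:5]1C`. As drawn, from left to right, this step is a 1,3-dipolar cycloaddition of a nitrile sulfide to an imine. This way round is one of two ways in which these two partners could add; calculation alone does not settle which way such partners take in an experiment. In the nitrile sulfide, C3 is triply bonded to N7, which bears a formal positive charge, and S4 bears a formal negative charge. The imine has a C5-N6 double bond, drawn E. The product `C[C:3]1=[N:7][S:4][N:6](C)[C@H:5]1C` is an uncharged five-membered ring of two carbons, two nitrogens and one sulfur. Two bonds form: C3-C5 joins carbon to carbon, and S4-N6 joins sulfur to the imine nitrogen. C5-N6 drops to a single bond. C3-N7 is a double bond in the product. C5 is a stereocentre there, bearing hydrogen, a methyl group, C3 and N6. The two levels differ in how the energy is computed, not in the structures: the geometries are those of B3LYP-D3(BJ)/def2-SVP; the comparison is of electronic energies in the gas phase; by reaction energy is meant the difference between the separate, relaxed molecules of the two sides. At B3LYP-D3(BJ)/def2-SVP this step's reaction energy is -26.4 kcal/mol; at ωB97M-V/def2-TZVP it is -35.1 kcal/mol: the reaction energy shifts by -8.7 kcal/mol. In this class, with 69 steps counted, the same change of level shifts the reaction energy by -5.4 kcal/mol in the median, by -6.8 kcal/mol to -4.4 kcal/mol in eight of ten; this step is not among those counted; it lies under that span. Given a further step of the class, the reaction energy at ωB97M-V/def2-TZVP is estimated as the one at B3LYP-D3(BJ)/def2-SVP less 5.4 kcal/mol, give or take 1.4 kcal/mol, as far as that span reaches from the median; that margin is on the change of level alone. This step by the rule: -26.4 kcal/mol less 5.4 kcal/mol comes to -31.8 kcal/mol; the value computed at ωB97M-V/def2-TZVP is -35.1 kcal/mol; the two values lie 3.3 kcal/mol apart, outside the margin.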